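How does `CS[C:7](=[S:3])[O:12][CH2:1][CH2:10][O:6][C:2](C)=[O:13]` shed one of its two ester groups, and how high is the barrier at the xanthate end and at the acetate end?

Good question, and the drawing answers the start of it. The bridge between the two groups has just two carbons. C1 carries the xanthate group through O12, and in that group the thione sulfur S3 is double-bonded to C7, which also holds a methylthio group. C10 carries the acetate group through O6, and in that group the carbonyl oxygen O13 is double-bonded to C2. Each bridge carbon also bears hydrogens, and two of them matter here: H1 on C1 and H10 on C10. Now count along the chain from S3 through C7, O12, C1 and C10 to H10: that makes six atoms. The acetate end offers the same count, with O13, C2, O6, C10, C1 and H1.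

That gives a fork with two paths. Path 1 runs as `CS[C:7](=[S:3])[O:12][CH2:1][CH2:10]OC(C)=O>>CS[C:7]([SH:3])=[O:12].CC(=O)O[CH:10]=[CH2:1]`. Here H10-S3 forms while H10-C10 and C1-O12 break. C10-C1 rises to a double bond, O12-C7 rises to a double bond, and C7-S3 drops to a single bond. Path 2 runs as `CSC(=S)O[CH2:1][CH2:10][O:6][C:2](C)=[O:13]>>CSC(=S)O[CH:1]=[CH2:10].C[C:2](=[O:6])[OH:13]`. Here H1-O13 forms while H1-C1 and C10-O6 break. C1-C10 rises to a double bond, O6-C2 rises to a double bond, and C2-O13 drops to a single bond. Each path makes one bond and breaks two, with the reacting atoms in a ring of six at the transition state.

Before any calculation, here is what a forecaster working from the structures alone expected. The forecaster reasoned that the two paths would be mirror images across the bridge. It expected each hydrogen to be mildly acidified by the oxygen on its carbon. The forecaster argued that these substituent effects would roughly cancel, and that the comparison would come down to the group doing the work. The forecaster thought that the large, soft thione sulfur would suit that job, and that its weak double bond to carbon would loosen easily. It reasoned that swapping a thiocarbonyl for a strong carbonyl would already be felt at the transition state. The acetate would have to use a hard carbonyl oxygen as its base, and it would have to weaken a strong carbonyl bond in a tighter ring. The forecaster expected that path 1 would have the lower barrier, and it guessed a clear gap between the two.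

Unless something else is named, an energy here is an electronic energy at ωB97M-V/def2-TZVP on geometries from B3LYP-D3(BJ)/def2-SVP in the gas phase, and a barrier is counted from the reactant at its lowest located minimum. On the order of the two paths, the blind forecast that path 1 would have the lower barrier holds: the barrier in electronic energy above the reactant at its lowest located minimum at ωB97M-V/def2-TZVP//B3LYP-D3(BJ)/def2-SVP in the gas phase on path 1, 49.2 kcal/mol, is lower than that on path 2, 53.6 kcal/mol. The blind forecast of 12.0 kcal/mol for the gap by which path 1 would lie below the other, both barriers taken in electronic energy above the reactant at its lowest located minimum at ωB97M-V/def2-TZVP//B3LYP-D3(BJ)/def2-SVP in the gas phase, came out 7.6 kcal/mol too large.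

Path 1 is favoured over path 2, of the paths computed: the barrier in electronic energy above the reactant at its lowest located minimum at ωB97M-V/def2-TZVP//B3LYP-D3(BJ)/def2-SVP in the gas phase of path 1 lies 4.4 kcal/mol below that of path 2.

Now let us go to each saddle point and see how the bonds stand there. The bond orders are of Wiberg's kind, in the IAO basis and the charges are IAO charges, at B3LYP-D3(BJ)/def2-SVP. The transition state is central in both paths.

On path 1, look at the carbon-oxygen bond that is breaking: C1-O12 has made 62% of its change in bond order at the transition state of path 1. The moving hydrogen has two bonds to read: H10-C10 has made 42% of its change in bond order, and H10-S3 has made 37% of its change in bond order. C1-O12 is further along than H10-C10 at the transition state of path 1.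

Turning to path 2, C10-O6 has made 53% of its change in bond order at the transition state of path 2. For its moving hydrogen, H1-C1 has made 57% of its change in bond order, and H1-O13 has made 52% of its change in bond order. H1-C1 and C10-O6 are about equally far along at the transition state of path 2, and at the transition state of path 2, C10-O6 and H1-O13 are about equally far along.

Charges give a second view of the two rings. On path 1 the moving hydrogen bears a charge of 0.16 e on H10 at the transition state of path 1, beside a charge of -0.18 e on S3 on the atom receiving it. The same two places on path 2 hold a charge of 0.28 e on H1 at the transition state of path 2 and a charge of -0.45 e on O13. Each oxygen leaving the bridge has its own value, a charge of -0.40 e on O12 at the transition state of path 1 and a charge of -0.43 e on O6 at the transition state of path 2. The bridge carbons of path 1 hold a charge of -0.07 e on C10 at the transition state of path 1 and a charge of -0.10 e on C1. Those of path 2 hold a charge of -0.16 e on C1 at the transition state of path 2 and a charge of -0.07 e on C10.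

Now the products. The reaction energy in electronic energy between the separate, relaxed molecules of the two sides at ωB97M-V/def2-TZVP//B3LYP-D3(BJ)/def2-SVP in the gas phase on path 1, 11.5 kcal/mol, is lower than that on path 2, 16.4 kcal/mol.

One further reading of the barriers remains, and the barrier in electronic energy above the reactant at its lowest located minimum at B3LYP-D3(BJ)/def2-SVP in the gas phase on path 1, 42.7 kcal/mol, is lower than that on path 2, 50.0 kcal/mol.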